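`Cl[C:9]1=[CH:3]C[CH:2]=[CH:6]1.N#C[C:7]#[C:5]C#N`

Start with the bonds to be made and broken at C2, C3, C5 and C7: what does `Cl[C:9]1=[CH:3]C[CH:2]=[CH:6]1.N#C[C:7]#[C:5]C#N>>N#C[C:7]1=[C:5](C#N)[C@H:2]2C[C@@H:3]1[C:9](Cl)=[CH:6]2` ask of you? As drawn, from left to right, this step is a Diels-Alder reaction with an alkyne as the dienophile. On the left you have two molecules. One, `Cl[C:9]1=[CH:3]C[CH:2]=[CH:6]1`, is a five-membered carbon ring with a chlorine on C9 and a methylene carbon between C3 and C2; its two double bonds are C3-C9 and C6-C2, joined through the single bond C9-C6. The other, `N#C[C:7]#[C:5]C#N`, is an alkyne, C7-C5, with a cyano group on each of those two carbons. On the right you have one molecule, `N#C[C:7]1=[C:5](C#N)[C@@H:2]2[CH:6]=[C:9](Cl)[C@H:3]1C2`, a bicyclic diene. Which bonds are new? Two form, C3-C7 and C2-C5, and they close a six-membered ring of C3, C7, C5, C2, C6 and C9, spanned by the methylene carbon. And what is broken? No pair of atoms bonded on the left comes apart on the right; what goes is multiple bonding. C3-C9 drops to a single bond, C6-C2 drops to a single bond, and C9-C6 rises to a double bond. C7-C5, triple on the left, is a double bond on the right. What sits at the reacting atoms? C2 and C3 each carry one hydrogen. C3 is bonded directly to the chlorine-bearing C9, and C2 is reached from C9 through C6, so the two ends of the diene are unlike, whereas C7 and C5 are alike. Throughout this class two molecules become one; geometries, harmonic frequencies and energies are all computed at B3LYP-D3(BJ)/def2-SVP in the gas phase; for both reaction energies the reactant side's energy is taken off the product side's: a difference between the separate, relaxed molecules of the two sides; 298.15 K, every species an ideal gas at 1 atm. In electronic energy the reaction energy is -39.5 kcal/mol, in free energy -23.4 kcal/mol: this step's correction comes to +16.1 kcal/mol. +13.0 kcal/mol is the entropy term by itself: two freely moving molecules have become one, which trades translation and rotation for vibration; zero-point energy and thermal enthalpy make up the other +3.1 kcal/mol of the correction. Over all 22,021 computed steps in which two molecules become one, whatever their class, none larger than 28 non-hydrogen atoms, around a median of +18.1 kcal/mol, four in five of the corrections lie from +16.1 kcal/mol to +19.7 kcal/mol; without a class to go by, the estimate is the electronic reaction energy plus 18.1 kcal/mol, give or take 2.0 kcal/mol. That margin comes from the classes counted, most of them cycloadditions, and does not hold for every class: many steps that join two molecules add only about 15 kcal/mol. In this one class 121 steps are counted: median correction +16.6 kcal/mol, four fifths of them between +15.6 kcal/mol and +19.0 kcal/mol; this step's own correction lies inside that range. To estimate the reaction energy in free energy of a further step of this class, add 16.6 kcal/mol to its electronic reaction energy and allow 2.4 kcal/mol (how far that range reaches from its median); neither margin says how accurate a reaction energy is at this level: each measures the spread of the correction. Here the rule by the count of molecules yields -21.4 kcal/mol and the calculation -23.4 kcal/mol: a gap of 2.0 kcal/mol, inside that rule's margin of 2.0 kcal/mol. The class's rule, worked likewise: -39.5 kcal/mol plus 16.6 kcal/mol gives -22.9 kcal/mol, 0.5 kcal/mol from the computed -23.4 kcal/mol, inside the class's margin of 2.4 kcal/mol; on this step the class's rule is the closer of the two.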